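Which groups sit on the reacting atoms of `O=[C:2]1[O:6][CH2:8][C@@H:5]1c1ccoc1>>O=[C:2]=[CH:5]c1ccoc1.[O:6]=[CH2:8]`? C2 is the carbonyl carbon of a beta-lactone: it carries the carbonyl oxygen and is bonded to the ring oxygen O6 and to C5. C5 carries one hydrogen and a furan ring, attached through a furan carbon that has no bond to the furan oxygen. C8 is a methylene carbon between O6 and C5. The ring in `O=C1OC[C@@H]1c1ccoc1` has four members.

Which bonds of that ring must break? Each product holds two of the ring atoms. C2 and C5 end up in the ketene `O=[C:2]=[CH:5]c1ccoc1`, and O6 and C8 end up in formaldehyde, `[CH2:8]=[O:6]`. So C5-C8 breaks and O6-C2 breaks, and these two bonds are opposite sides of the ring.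

What becomes of the two ring bonds that remain? C5-C2 rises to a double bond, and C8-O6 rises to a double bond. C2 then carries two double bonds, one to C5 and one to its carbonyl oxygen. O6 starts with two single bonds, to C2 and C8, and ends with one double bond, to C8.

What stays as drawn? The hydrogen on C5 stays on C5, and both hydrogens on C8 stay on C8, so no hydrogen passes between the two fragments. The furan ring goes into the ketene with its bonds unchanged, still attached to C5. C5 is a stereocentre in the reactant; in the ketene it has three neighbours and is a stereocentre no longer. One molecule gives two, and every atom of the reactant reappears in one of them.

No structure was relaxed in a solvent: each number there rests on single points at the gas-phase geometries and is set against the gas phase; energies are electronic, at B3LYP-D3(BJ)/def2-SVP, the barrier counted from the minimum at the reactant end of the path; 0.5 kcal/mol or less counts as about the same. The calculation gives the cleavage of the ring a barrier of 57.3 kcal/mol in the gas phase. With the conductor-like model, acetonitrile raises the barrier by 1.5 kcal/mol; toluene raises it by 0.8 kcal/mol. With SMD, acetonitrile raises the barrier by 2.0 kcal/mol; toluene raises it by 1.3 kcal/mol. Which of the two continuum models is used, the conductor-like one or SMD, moves the barrier by no more than 0.5 kcal/mol for either solvent.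

The charges are IAO charges. The labelled atoms are the carbonyl carbon C2, the ring oxygen O6, the methylene carbon C8 and C5, which bears the furan ring; at them C5-C8 and O6-C2 break, C5-C2 rises to a double bond and C8-O6 rises to a double bond. At the transition state the labelled atoms bear 0.17 e more charge, signs aside, than at the reactant end of the path. Take 100 steps computed alike whose labelled atoms bear over 0.10 e more charge, signs aside, at the transition state: acetonitrile in the conductor-like model lowers the barrier in 71 of them, leaves it about the same in 20 and raises it in 9; this step is among the 9 with the higher barrier; in SMD acetonitrile raises this step's barrier.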